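What happens between these two molecules, bond by bond, and how do I read the barrier of the step?

Start with the groups that sit on and next to the reacting atoms, as drawn here: `CC[N+:9](=[CH2:8])[O-:2].COC(=O)[C:7]#[N:4]>>CC[N:9]1[CH2:8][N:4]=[C:7](C(=O)OC)[O:2]1`.

The step drawn here, read from left to right, is a 1,3-dipolar cycloaddition of a nitrone to a nitrile.

Take the nitrone, `[CH2:8]=[N+:9]([O-:2])CC`, and look at its nitrogen. N9 carries an ethyl group, a double bond to the methylene carbon C8 and a single bond to the oxygen O2. As drawn, N9 bears a formal positive charge and O2 a formal negative one. C8 has two hydrogens beside its bond to N9, and O2 has no other neighbour.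

Now the nitrile, `COC(=O)[C:7]#[N:4]`. Its cyano group is C7 joined to N4 by a triple bond. N4 carries no other group, and C7 is attached directly to the carbonyl carbon of a methyl ester group.

The nitrone offers two end atoms, C8 and O2, with N9 between them, and the nitrile offers the neighbouring pair C7 and N4. Two bonds form: C8-N4 joins the methylene carbon to the nitrile nitrogen, and O2-C7 joins the nitrone oxygen to the nitrile carbon. C8-N9 drops to a single bond. N4-C7, a triple bond in the nitrile, is a double bond in the product. At the transition state the reacting atoms form a ring of five atoms.

The product, `CC[N:9]1[CH2:8][N:4]=[C:7](C(=O)OC)[O:2]1`, is a five-membered ring with no formal charges. In it, C8 is a methylene group bridging N9 and N4, N9 keeps its ethyl group, and C7 keeps its ester group and now bears O2.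

In this class two molecules meet at the saddle point; level, geometries and harmonic frequencies: B3LYP-D3(BJ)/def2-SVP, gas phase; both barriers count from the separated molecules.

Zero-point energy is what a molecule's vibrations keep at absolute zero; a barrier takes in its change from starting point to saddle point.

This reaction's barrier: 5.0 kcal/mol in electronic energy, 6.7 kcal/mol with zero-point energy; the correction is +1.7 kcal/mol.

In the 49 reactions counted for this class the median correction is +1.5 kcal/mol, four in five from +1.1 kcal/mol to +1.7 kcal/mol.

Among these reactions a correction of +1.5 kcal/mol brought the electronic barrier to the one with zero-point energy, within a margin of 0.4 kcal/mol, in at least four cases in five.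

For this reaction the sum is 6.5 kcal/mol, the computed barrier 6.7 kcal/mol: a gap of 0.2 kcal/mol, inside the margin.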